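`c1ccc([N+:9](=[CH2:3])[O-:5])cc1.Fc1ccc([C:2]#[CH:6])cc1`

Question: what does replacing the 4-fluorophenyl group on C2 of the alkyne by a dimethoxyboryl group do to the cycloaddition with the nitrone `c1ccc([N+:9](=[CH2:3])[O-:5])cc1`?

Answer: the two reactions as drawn are `c1ccc([N+:9](=[CH2:3])[O-:5])cc1.Fc1ccc([C:2]#[CH:6])cc1>>Fc1ccc([C:2]2=[CH:6][O:5][N:9](c3ccccc3)[CH2:3]2)cc1` and `c1ccc([N+:9](=[CH2:3])[O-:5])cc1.COB(OC)[C:2]#[CH:6]>>COB(OC)[C:2]1=[CH:6][O:5][N:9](c2ccccc2)[CH2:3]1`. In the nitrone, C3 is a methylene end bonded to N9, and N9 carries the phenyl ring and O5. In each alkyne, C2 bears the varied group and C6 bears hydrogen. The change therefore sits directly on C2, an atom that gains a bond, and right next to C6, which gains a bond as well. C3-C2 and O5-C6 form, C3-N9 drops to a single bond, C2-C6 drops to a double bond, and a five-membered ring closes.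

From the structures one would expect the barrier to depend mainly on how well the alkyne accepts electron density. The aryl ring and its para fluorine should lower the empty orbital of the triple bond only somewhat. The forecaster reasoned that the empty p orbital on boron would stay a strong acceptor despite the two methoxy groups. It thought that boron would pull the empty orbital of the alkyne down and enlarge its coefficient on C6. The forecaster concluded that the dimethoxyboryl member would have the lower barrier and guessed a number for the gap.

Unless something else is named, barriers are counted from the separated molecules and given in electronic energy, in the gas phase, at ωB97M-V/def2-TZVP//B3LYP-D3(BJ)/def2-SVP. The blind forecast that the dimethoxyboryl member would have the lower barrier holds: the barrier in electronic energy above the separated molecules at ωB97M-V/def2-TZVP//B3LYP-D3(BJ)/def2-SVP in the gas phase for the 4-fluorophenyl member, 11.1 kcal/mol, is higher than that for the dimethoxyboryl member, 6.3 kcal/mol. On the size of the gap, the blind forecast of 4.0 kcal/mol for the gap by which the dimethoxyboryl member would lie below the other, both barriers taken in electronic energy above the separated molecules at ωB97M-V/def2-TZVP//B3LYP-D3(BJ)/def2-SVP in the gas phase, came out 0.8 kcal/mol too small, which counts as a hit. In the calculation, the barrier in electronic energy above the separated molecules at ωB97M-V/def2-TZVP//B3LYP-D3(BJ)/def2-SVP in the gas phase of the 4-fluorophenyl member lies 4.8 kcal/mol above that of the dimethoxyboryl member.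

Now the transition state of each member. The bond orders are of Wiberg's kind, in the IAO basis, at B3LYP-D3(BJ)/def2-SVP. The varied group stands on C2. The bond to ask about is therefore C3-C2, and then its partner O5-C6. Taking the members in turn, C3-C2 and O5-C6 are about equally far along at the transition state of the 4-fluorophenyl member, and O5-C6 and C3-C2 are about equally far along at the transition state of the dimethoxyboryl member. Set side by side, the two members are about the same in the mean share of their change in bond order that the two forming bonds have made, the share of its change in bond order that C3-C2 has made, the share of its change in bond order that O5-C6 has made and the synchronicity, all at the transition state. As for the place on the path, the transition state is early in both members.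

At the end of the step, the reaction energy in electronic energy between the separate, relaxed molecules of the two sides at ωB97M-V/def2-TZVP//B3LYP-D3(BJ)/def2-SVP in the gas phase for the 4-fluorophenyl member, -52.5 kcal/mol, is lower than that for the dimethoxyboryl member, -51.2 kcal/mol. For the method that gave the geometries, the barrier in electronic energy above the separated molecules at B3LYP-D3(BJ)/def2-SVP in the gas phase for the dimethoxyboryl member, 1.6 kcal/mol, is lower than that for the 4-fluorophenyl member, 6.3 kcal/mol.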